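The hydroxy tetralin, its methylene link to the piperidine ring and every bond in the chain stay the same on both sides of this step, in `O[C@H]1CCCc2cc(CN3CCC([CH2:3][N:7]([C:2](=[O:1])[CH2:4][CH3:6])[c:5]4ccccc4)CC3)ccc21`. The part that moves is the C2-N7 bond, between the carbonyl carbon and the nitrogen. The oxygen O1 and the ethyl arm C4-C6 ride on C2, while N7 holds the methylene C3, which leads to the piperidine, and the phenyl ring through C5. The step is a rotation around the bond from carbon to nitrogen of an N-aryl amide. The side of O1 is held by C5 in the form it leaves and by C3 in the form it reaches. A neural network potential named OrbMol v2 gave energies and coordinates.

The forecaster saw the kind of step, the drawing and a short note on the start, and no number. It reasoned that turning about C2-N7 had to break the overlap of the nitrogen lone pair with the carbonyl. It took the phenyl ring to sit twisted out of the amide plane and judged, from anilides with an alkyl group on nitrogen, that the ring prefers to lie away from O1, facing the ethyl group, which made the start the less favoured rotamer and the end the more favoured one. It therefore looked for a downhill step, tempered a little by the bulk of the C3 arm. It placed the barrier below that of simple dialkyl amides, reasoning that the aryl group draws lone pair density from nitrogen, that twisting relieves crowding, that the start already sits on the upper rotamer, and that the gas phase gives the polar planar form no support. At the transition state it pictured nitrogen going pyramidal as the overlap was lost, with C2-N7 stretching.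

Now the calculation. Barriers count from the first minimum, in gas-phase electronic energy. The carbonyl passes over a 12.4 kcal/mol barrier. The barrier is that of one initial conformer. On the barrier the forecaster offered 13.0 kcal/mol, which is 0.6 kcal/mol too high. The second minimum sits 2.7 kcal/mol below the first. The guess for the end minus the start, -2.5 kcal/mol, turned out 0.2 kcal/mol too high. The energy account closes with a return barrier of 15.1 kcal/mol. OrbMol v2 mimics ωB97M-V with def2-TZVPD. The geometry begins at the axis. C2-N7 measures 1.44 Å at the saddle, against 1.38 Å in the form it leaves and 1.38 Å in the form it reaches. The forecast of 1.44 Å for the axis at the saddle point met the computed value. The sum of the three bond angles at N7 goes from 360° in the form it leaves to about 355° at the transition state and to 360° in the form it reaches. Two torsions follow the carbonyl around its journey. The torsion O1-C2-N7-C3 reads 108° at the saddle, against about -175° in the form it leaves and about 5° in the form it reaches, and the torsion O1-C2-N7-C5 moves from about 0° in the form it leaves to -94° at the transition state and to about -175° in the form it reaches. The acyl group answers along its own bonds. At the transition state C2-O1 reads 1.20 Å; it is 1.22 Å in the form it leaves and 1.22 Å in the form it reaches, and C2-C4 measures 1.51 Å in the transition state, against 1.52 Å in the form it leaves and 1.52 Å in the form it reaches. The ethyl arm joins the journey. A turn about C4-C2 comes with the motion. In the form it leaves the dihedral angle C6-C4-C2-O1 is about -10°, at the saddle point -5°, in the form it reaches about 65°. N7-C5 turns as well on the way. Just one of the two ways over the top was followed.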